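In the reactant `Cl[B-:9](Cl)([CH2:3][CH:2]=[CH2:5])[N+:7](C1OCCO1)=[CH2:4]`, B9 bears two chlorine atoms and the allyl group and carries the formal negative charge, while N7 carries the formal positive charge and is double-bonded to the methylene carbon C4. The product is `Cl[B:9](Cl)[N:7](C1OCCO1)[CH2:4][CH2:5][CH:2]=[CH2:3]`. One molecule stands on each side, and the two are isomers. As drawn, from left to right, this step is a transfer of the allyl group from boron to the imine carbon within the adduct of an allylborane with an imine, over a ring of six, giving an aminoborane. The allyl group is attached to B9 through C3; C2 is the next atom along it, and C5 is its methylene end, double-bonded to C2. The substituent on N7 is a saturated ring of three carbon and two oxygen atoms, attached through the carbon that lies between the two oxygens. On the product side C5-C4 forms, a new carbon-carbon bond between the methylene end of the allyl group and the former imine carbon, and C3-B9 breaks. C5-C2 drops to a single bond, C2-C3 rises to a double bond, and N7-C4 drops to a single bond. The atoms C4, C5, C2 and C3 make up one unbranched chain on N7 in the product, and it ends in a methylene group at C3. B9 and N7 carry no formal charge on the product side, and B9 has three bonds there. In this class one molecule becomes another; both reaction energies are differences between the reactant and the product, each at its lowest located minimum, product side less reactant side; geometries, harmonic frequencies and energies are all computed at B3LYP-D3(BJ)/def2-SVP in the gas phase. This step has an electronic reaction energy of -23.7 kcal/mol; with zero-point energy it stands at -22.4 kcal/mol: a correction of +1.3 kcal/mol. With the count of molecules unchanged no vibration is won from free motion or lost to it; each vibration holds zero-point energy even at absolute zero, and the correction comes from how stiff the vibrations are on either side. Over all 14,077 computed steps in which one molecule becomes another, whatever their class, none larger than 26 non-hydrogen atoms, the corrections have their median at 0.0 kcal/mol; -0.9 kcal/mol to +1.8 kcal/mol holds four in five; so a step of no known class is estimated by its electronic reaction energy unchanged, with 1.8 kcal/mol as the margin. For the 42 steps counted in this class alone the correction has a median of +1.8 kcal/mol and spans +1.4 kcal/mol to +2.2 kcal/mol in four cases of five; this step's own correction lies under that range. On a further step of the class the estimate of the reaction energy with zero-point energy is its electronic reaction energy plus 1.8 kcal/mol, give or take 0.4 kcal/mol (how far that range reaches from its median); neither margin says how accurate a reaction energy is at this level: each measures the spread of the correction. Here the rule by the count of molecules leaves -23.7 kcal/mol as it stands, and the calculation gives -22.4 kcal/mol: a gap of 1.3 kcal/mol, inside that rule's margin of 1.8 kcal/mol. By the class's median, -23.7 kcal/mol plus 1.8 kcal/mol, the estimate for this step is -21.9 kcal/mol: a gap of 0.5 kcal/mol to the computed -22.4 kcal/mol, outside the class's margin of 0.4 kcal/mol; here the class's rule comes nearer.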